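`Fc1c(F)c(F)c([C:6]2=[CH:2][CH2:8][CH2:4]2)c(F)c1F>>Fc1c(F)c(F)c([C:6]([CH:2]=[CH2:8])=[CH2:4])c(F)c1F`

`N#Cc1cccc([C:6]2=[CH:2][CH2:8][CH2:4]2)c1>>N#Cc1cccc([C:6]([CH:2]=[CH2:8])=[CH2:4])c1`

One class holds both reactions shown: taken from left to right as drawn, either one is an electrocyclic ring opening of a cyclobutene.

What stays the same in the pentafluorophenyl member and the 3-cyanophenyl member is the core of the change. The left-hand side of each is a four-membered carbon ring with one double bond and one aryl group; the right-hand side is an open-chain diene that carries the same aryl group. The labels run alike in the two drawings: C6 bears the aryl group, and the ring runs from C6 through C2, C8 and C4 back to C6. On the right-hand side C8-C4 is gone: this bond breaks, and the ring is open. C2-C6, the double bond of the ring, drops to a single bond. C8-C2 rises to a double bond. C6-C4 rises to a double bond as well. C4 and C8 are the two methylene ends of the diene.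

The one thing changed from member to member is the aryl group. On each side of each reaction it sits on C6, an atom whose bonds change, and C6 is next to C4, one end of the bond that breaks. In the pentafluorophenyl member a fluorine atom stands on each of the five remaining ring carbons of the group, two of them adjacent to the carbon joined to C6. In the 3-cyanophenyl member the cyano group stands two ring bonds from that carbon.

The structures of reactants and products were optimised once, at B3LYP-D3(BJ)/def2-SVP, and their harmonic frequencies come from that level too; for both members the reaction energy is taken between the reactant and the product, each at its lowest located minimum, right-hand side less left-hand side; two reaction energies within 1.0 kcal/mol of each other are too close to call; otherwise the more negative one is named as the lower; the four reaction energies are computed at B3LYP-D3(BJ)/def2-SVP for the gas phase; in the free energies the temperature is 298.15 K and each molecule is an ideal gas at 1 atm.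

In electronic energy the reaction energy of the pentafluorophenyl member is -4.7 kcal/mol and that of the 3-cyanophenyl member -5.9 kcal/mol, so that the 3-cyanophenyl member lies 1.2 kcal/mol lower.

The pentafluorophenyl member has a reaction energy of -5.9 kcal/mol in free energy, the 3-cyanophenyl member one of -6.9 kcal/mol; with a difference of 1.0 kcal/mol no lower member is named.

Subtracting the pentafluorophenyl member's reaction energy from the 3-cyanophenyl member's gives the energy of a formal exchange: the 3-cyanophenyl member's reaction forwards, the pentafluorophenyl member's backwards.

As the kind of energy changes, the pentafluorophenyl member's reaction energy shifts by -1.2 kcal/mol, the 3-cyanophenyl member's by -1.0 kcal/mol; that takes the difference from -1.2 kcal/mol to -1.0 kcal/mol: a change of 0.2 kcal/mol.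

For this class the count runs over 177 pairs, which draw on 120 reactions: the median shift of a reaction energy is 1.2 kcal/mol in size, the median change of a difference 0.4 kcal/mol; eight in ten differences change by 0.7 kcal/mol or less; ranking is possible in electronic energy for 114 pairs: in free energy the ranking comes out the same in 108, opposite in none, too close to call in 6; this pair was itself counted.

On a further pair from this class, the difference in electronic energy is kept as the estimate in free energy, with 0.7 kcal/mol either way covering eight cases out of ten; the lower member stays the lower in 108 of 114 pairs that can be ranked; the 0.4 kcal/mol of a difference compares with 1.2 kcal/mol for a reaction energy on its own: at least double; the counts compare one setting with the other and give no verdict on the harmonic treatment.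

In this pair the difference changes by 0.2 kcal/mol, within the rule's 0.7 kcal/mol; and a ranking is possible in electronic energy (the 3-cyanophenyl member lower) but not in free energy.

How often such an estimate holds was counted on some computed cases of the class; for further cases it may hold less often.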